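What sits at the reacting atoms? In `[CH:4]#[N+:8][NH-:9].C[N:3]=[CH2:6]>>C[N:3]1[CH:4]=[N:8][NH:9][CH2:6]1`, the methyl group on N3 is the one carbon substituent; C4 carries one hydrogen, C6 is a methylene end with two hydrogens, and N9 carries one hydrogen.

As drawn, from left to right, this step is a 1,3-dipolar cycloaddition of a nitrile imine to an imine.

What are the two molecules on the left? The nitrile imine `[CH:4]#[N+:8][NH-:9]` is an open chain of three heavy atoms, C4, N8 and N9, with a triple bond C4-N8, a formal positive charge on N8 and a formal negative charge on N9. The imine `[CH2:6]=[N:3]C` has a double bond N3-C6.

What stands on the right? The product `C[N:3]1[CH:4]=[N:8][NH:9][CH2:6]1` is a ring of five atoms, N3, C4, N8, N9 and C6, and it carries no formal charges.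

Which bonds are new, and which are gone? C4-N3 and N9-C6 form, two new bonds joining the two molecules. No bond breaks. C4-N8, triple on the left, is double in the ring, and N3-C6 drops to a single bond.

The comparison is of electronic energies in the gas phase; the geometries come from B3LYP-D3(BJ)/def2-SVP and stay the same at both levels; each reaction energy is taken between the separate, relaxed molecules of the two sides.

At B3LYP-D3(BJ)/def2-SVP this step's reaction energy is -59.7 kcal/mol; at ωB97M-V/def2-TZVP it is -63.8 kcal/mol; that is a shift of -4.1 kcal/mol.

For this class (49 counted steps), shifts run from -4.9 kcal/mol to -1.7 kcal/mol in eight cases of ten, with a median of -3.0 kcal/mol; among those counted, this step lies inside that span.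

For a further step of this class, its reaction energy at B3LYP-D3(BJ)/def2-SVP less 3.0 kcal/mol stands for the one at ωB97M-V/def2-TZVP, allowing 1.9 kcal/mol, as far as that span reaches from the median; it is the shift's spread that the margin measures: how near either level comes to the true value is another matter.

Applied to this step, the rule turns -59.7 kcal/mol into -62.7 kcal/mol (less 3.0 kcal/mol); the calculation at ωB97M-V/def2-TZVP has -63.8 kcal/mol; the two values lie 1.1 kcal/mol apart, inside the margin.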